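`C[C:7]#[N+:5][CH2-:3].COC(=O)C[C:6](C)=[CH2:2]>>COC(=O)C[C@@:6]1(C)[C:7](C)=[N:5][CH2:3][CH2:2]1`

`C[C:7]#[N+:5][CH2-:3].C[C:6](C1CCC1)=[CH2:2]>>C[C:7]1=[N:5][CH2:3][CH2:2][C@@:6]1(C)C1CCC1`

The pair shown is made of two reactions of a single class: each time, from left to right as drawn, a 1,3-dipolar cycloaddition of a nitrile ylide to an alkene.

In the (methoxycarbonyl)methyl member and the cyclobutyl member alike, the left-hand side holds the same nitrile ylide: N5 carries a positive formal charge, C3 is a methylene end with a negative formal charge, and C7 bears a methyl group. Beside it stands an alkene, whose C6-C2 double bond joins the methylene carbon C2 to C6, and C6 bears a methyl group and the group that varies. Each right-hand side is one molecule with a five-membered ring. The atoms of that ring are C2, C3, N5, C7 and C6, and the formal charges are gone. Two bonds are new on the right-hand side: C7-C6 and C3-C2. C6-C2 drops to a single bond, and the carbon-nitrogen triple bond of the ylide stands as a carbon-nitrogen double bond in the ring. No pair of atoms bonded on the left-hand side is left unbonded on the right-hand side. The one changed group is the substituent on C6, on both sides of each reaction, and C6 is an atom whose bonds change. In the (methoxycarbonyl)methyl member a methylene carbon joins it to C6, with the ester group one atom further off; in the cyclobutyl member a ring carbon of the cyclobutyl group is bonded to C6.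

What is compared throughout is the electronic reaction energy in the gas phase; one definition serves both members: right-hand side less left-hand side, taken between the separate, relaxed molecules of the two sides; reaction energies are ranked with their signs, the more negative being the lower, and not ranked at 1.0 kcal/mol or less apart; the four numbers rest on the structures optimised at B3LYP-D3(BJ)/def2-SVP. At B3LYP/def2-SVP the (methoxycarbonyl)methyl member shows a reaction energy of -61.8 kcal/mol, the cyclobutyl member one of -60.4 kcal/mol, so that the (methoxycarbonyl)methyl member lies 1.4 kcal/mol lower. The (methoxycarbonyl)methyl member's reaction energy at B3LYP-D3(BJ)/def2-SVP amounts to -71.1 kcal/mol, the cyclobutyl member's to -69.6 kcal/mol: a difference of 1.5 kcal/mol, and the (methoxycarbonyl)methyl member lies lower. On paper, the cyclobutyl member's reaction forwards and the (methoxycarbonyl)methyl member's backwards add up to an exchange, whose energy is the cyclobutyl member's reaction energy less the (methoxycarbonyl)methyl member's. The (methoxycarbonyl)methyl member's reaction energy shifts by -9.3 kcal/mol between B3LYP/def2-SVP and B3LYP-D3(BJ)/def2-SVP; the cyclobutyl member's shifts by -9.2 kcal/mol; with its sign, the difference is +1.4 kcal/mol before and +1.5 kcal/mol after the change, 0.1 kcal/mol apart. Within the class (328 counted pairs from 315 reactions), the median shift of a reaction energy is 7.4 kcal/mol in size, the median change of a difference 0.7 kcal/mol; eight in ten differences change by 1.3 kcal/mol or less; a lower member can be named at B3LYP/def2-SVP in 192 pairs: at B3LYP-D3(BJ)/def2-SVP the same member is lower in 170, the other in 2, and the call is too close in 20; this pair is one of the pairs counted for the class. For one more pair from the class, no correction is applied: the difference at B3LYP/def2-SVP is taken over at B3LYP-D3(BJ)/def2-SVP, and eight times out of ten that misses by 1.3 kcal/mol or less; the lower member stays the lower in 170 of 192 pairs that can be ranked; a difference changes by 0.7 kcal/mol in the median, a reaction energy on its own shifts by 7.4 kcal/mol: at least twice as much; whether either level is right in itself, these counts do not say. For this pair the rule is off by 0.1 kcal/mol, a miss within the 1.3 kcal/mol that covers eight pairs in ten; at B3LYP/def2-SVP as at B3LYP-D3(BJ)/def2-SVP, the lower reaction energy belongs to the (methoxycarbonyl)methyl member.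

How often such an estimate holds was counted on some computed cases of the class; for further cases it may hold less often.

On the same geometries the more reliable ωB97M-V/def2-TZVP gives reaction energies of -77.1 kcal/mol for the (methoxycarbonyl)methyl member and -76.6 kcal/mol for the cyclobutyl member. By those values the two reaction energies are too close to rank.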